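`c1ccc(Cn2cc([C:7](Cc3ccccc3)=[O:5])nn2)cc1.[IrH+:6]<-1<-2<-3<-4<-5(<-[c]6([c-]2([c]3([c]5(C)[c]46C)C)C)C)[N:1](CC[NH2:3]1)S(=O)(C)=O`

The organic partner is a benzyl triazolyl ketone, and it is bound to nothing on the metal: its carbonyl carbon C7 carries a triazole ring and a benzyl group, O5 is the carbonyl oxygen, and another benzyl group sits on a ring nitrogen. Here are the ketone and its iridium hydride complex going to the alcohol and the iridium amido complex: `c1ccc(Cn2cc([C:7](Cc3ccccc3)=[O:5])nn2)cc1.[IrH+:6]<-1<-2<-3<-4<-5(<-[c]6([c-]2([c]3([c]5(C)[c]46C)C)C)C)[N:1](CC[NH2:3]1)S(=O)(C)=O>>c1ccc(Cn2cc([C@@H:7](Cc3ccccc3)[OH:5])nn2)cc1.[Ir+:6]<-1<-2<-3<-45([NH:3]CC[N:1]5S(=O)(=O)C)<-[c-]5([c]4([c]1(C)[c]2([c]35C)C)C)C`. A neural network potential named OrbMol v2 gave both geometries and energies. At the start and at the end the two drawn molecules form a single complex. The ligands of Ir6 at the start include pentamethylcyclopentadienyl and a mesylated ethylenediamine. Within that diamine, N1 carries the sulfonyl group and N3 carries the proton H3, while Ir6 itself holds the hydride H6. The charges drawn on the metal and on its ring cancel, and the complex is neutral. The step is a transfer of two hydrogens, one from iridium and one from nitrogen, to a carbonyl group. As drawn, C7-H6 and O5-H3 form, and Ir6-H6 and N3-H3 break.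

The forecaster was given the structures, the type of step, the method and a remark on the start, and no number. The forecaster reasoned that the ring of methyl-bearing carbons was a strong electron donor, which left the hydride H6 rich and ready to leave. It judged the N3-H3 proton fairly acidic, with the sulfonyl group on N1 withdrawing charge, and it considered the ligand well suited to a concerted delivery from outside the metal's inner sphere. It regarded the ketone as a good acceptor, activated at C7 by the electron-poor triazole ring and carrying a benzyl group of modest bulk, and it expected contact between H3 and O5 to organise the start. It predicted a single asynchronous step, with the hydride leading and the proton lagging, and it reasoned that the barrier was low, as H3 at once met the developing alkoxide. It weighed the metal-hydride and nitrogen-hydrogen bonds given up against the new bonds and judged the reaction slightly uphill. From this it placed the saddle point moderately early, with the metal-hydride bond stretched only a little and the new carbon-hydrogen contact still long; the inference was mistaken, as by Hammond's postulate an uphill step points to a later saddle point.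

OrbMol v2 aims to copy ωB97M-V/def2-TZVPD; a small network trained at this level on similar steps corrected the electronic energies. Zero-point energy is not part of the electronic energies, and a hydrogen moves in this step. The measure is gas-phase electronic energy, from the starting minimum. The computation shows an 18.6 kcal/mol barrier for this step. Just one starting arrangement and conformer of the partners was followed. The guess for the barrier, 9.5 kcal/mol, was 9.1 kcal/mol too low. Counted from the start, the final form is 1.3 kcal/mol higher. On end minus start the forecaster named 4.0 kcal/mol, which is 2.7 kcal/mol too high. The other steps of the cycle were not computed.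

Take the hydride first. The hydride still bridges metal and carbon at the saddle point, nearer to carbon, while the proton is on the move. Ir6-H6 passes from 1.60 Å at the outset to 1.91 Å at the top. For Ir6-H6 in the transition structure the forecast came to 1.72 Å, 0.19 Å too short. C7-H6 is 1.24 Å at the top and 1.09 Å at the finish. On C7-H6 in the transition state the forecaster said 1.58 Å, which is 0.34 Å too long. The angle Ir6-H6-C7 measures 156° at the top.

Then comes the proton. N3-H3 moves from 1.02 Å at the outset to 1.10 Å at the top. O5-H3 is 0.98 Å at the finish. The angle N3-H3-O5 is 162° at the top. The saddle-point length of O5-H3 is left out, as the method fixes it less well.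

The carbonyl group and the ligand nitrogens complete the picture. O5-C7 is 1.22 Å at the outset, 1.32 Å at the top and 1.41 Å at the finish. Ir6-N3 is 2.15 Å at the outset, 2.12 Å at the top and 1.99 Å at the finish. Ir6-N1 measures 2.08 Å at the top, against 2.12 Å at the outset and 2.01 Å at the finish.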